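At what point of its path does the saddle point of the step `COC(=O)[C:3]#[N+:2][N-:5]C.N#C[C:7]#[CH:8]>>COC(=O)[c:3]1[n:2][n:5](C)[cH:8][c:7]1C#N` lie, and where does that place it among the steps of its class?

Two bonds have to be made, C3-C7 and N5-C8, and none has to be broken outright. C3-N2 is drawn as a triple bond in the reactant and as a ring bond in the product, and C7-C8 is drawn the same way. N2-N5 joins the two nitrogens in both the reactant and the product. The two partners are `C[N-][N+]#CC(=O)OC` and `C#CC#N`, and the product is `COC(=O)c1nn(C)cc1C#N`. As drawn, from left to right, this step is a 1,3-dipolar cycloaddition of a nitrile imine to an alkyne.

In the nitrile imine `C[N-:5][N+:2]#[C:3]C(=O)OC` the reacting unit is the chain C3, N2, N5. N2, in the middle of the chain, carries the formal positive charge and no group of its own. N5, at one end, carries the formal negative charge and a methyl group. C3, at the other end, carries a methyl ester group, bound through its carbonyl carbon. In the alkyne `[CH:8]#[C:7]C#N` the two reacting atoms are the carbons of the triple bond: C7 carries a cyano group and C8 carries one hydrogen.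

The new bonds pair these ends in one way as drawn. C3, the carbon with the ester group, is joined to C7, the carbon with the cyano group. N5, the nitrogen with the methyl group, is joined to C8, the carbon with the hydrogen. The product is a ring of five atoms, in the order C3, N2, N5, C8, C7, with the two nitrogens side by side and no formal charge drawn. The ester group and the cyano group stand on the neighbouring ring atoms C3 and C7. The methyl group stands on N5, next to C8, which keeps its hydrogen. At the saddle point the reacting atoms C3, N2, N5, C8 and C7 form a ring of five atoms.

How far a bond has come means the share that it has made of its change in Wiberg bond order between the path's two ends; energies are electronic, at B3LYP-D3(BJ)/def2-SVP, in the gas phase, counted from the complex of the two partners. 10.0 kcal/mol is the barrier, -106.1 kcal/mol the reaction energy. At the saddle point C3-C7 measures 2.45 Å (bond order 0.17) and N5-C8 measures 2.25 Å (bond order 0.24). There the two forming bonds have come 16% of their way on the mean; in its class, 149 steps computed alike, the median is 15% and eight of ten lie between 13% and 17%: this step lies at the upper edge of that span. Of these steps the half with a reaction energy of -107.9 kcal/mol or under has its saddle points at a median of 14%, the other half at 16%: in this class the two halves do not part clearly; this step is of the less downhill half. Three classes computed alike, in the order of their median reaction energies, each with that median and with the median of how far the bonds have come at its saddle points: this step's own class, 149 steps: -107.9 kcal/mol, 15%; 32 steps of the kind a cycloreversion of a primary ozonide to a carbonyl oxide and a carbonyl compound: -10.1 kcal/mol, 54%; 408 steps of the kind a cheletropic loss of sulfur dioxide from a 3-sulfolene to a diene: +1.1 kcal/mol, 54%. At the more reliable ωB97M-V/def2-TZVP the median reaction energy for the cheletropic loss of sulfur dioxide from a 3-sulfolene to a diene would be about +14 kcal/mol in place of +1.1 kcal/mol.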